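The forecaster could see the two drawn reactants, the drawn product, the list of bonds that change and the kind of calculation asked for; no energy, no length and no charge of the calculation was available to it. The structures themselves say this much: partner A is `[H][H]`, which bears Ha and Hb, and partner B is `CNC[C:5](N)=[O:2]`, which bears O2 and C5. In `CNC[C:5](N)=[O:2]` the carbon C5 carries an amino group, a methylene group that leads on to a methylamino group, and the doubly bonded oxygen O2. In the product `CNC[CH:5](N)[OH:2]` the same carbon bears Ha, and O2 bears Hb. Two bonds form, C5-Ha and O2-Hb, and one bond breaks, Hb-Ha. The bond C5-O2 drops to a single bond. The four reacting atoms close a ring of four atoms at the transition state.

From this picture the forecaster reasoned that an addition through so small a ring should be costly. It reasoned that the two hydrogen atoms would have to be pulled apart while the new bonds would still be long. The forecaster thought that the amino group on C5 should make matters worse. Its lone pair was expected to feed into the carbonyl group, which should leave C5 a poorer target for a hydride-like hydrogen. The forecaster argued that the tetrahedral product would also give up the stabilisation of the amide, so that the barrier should lie above that of a plain ketone. The methylene substituent was expected to matter hardly at all. On the geometry, the forecaster pictured the transfer of Ha to carbon as the slower half of the event. It expected the proton-like transfer of Hb to the basic oxygen to be further on, so that O2-Hb should be closer to its final length than C5-Ha. With both new bonds expected to be unfinished and the breaking bond expected to be largely gone, the forecaster judged that the transition state would be central.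

The geometry comes before the energy. The optimised saddle point has C5-Ha at 1.98 Å at the transition state, against C5-Ha at 1.12 Å at the product end of the path. For this distance, the blind forecast of 1.45 Å for C5-Ha at the transition state was 0.53 Å too short. The other new bond appears as O2-Hb at 1.11 Å, and the path closes with O2-Hb at 0.97 Å at the product end of the path. The blind forecast of 1.25 Å for O2-Hb at the transition state was 0.14 Å too long, which counts as a hit. The bond between the two hydrogen atoms starts as Hb-Ha at 0.76 Å at the reactant end of the path and is found as Hb-Ha at 1.28 Å at the transition state. The vibration that carries the system over the saddle point has a single imaginary frequency of 1905i cm-1, and Hb-Ha makes up 65% of the stretching of the three forming and breaking bonds in the imaginary mode.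

How far each bond has come is counted in bond orders: by bond order is meant the Wiberg bond order in the IAO basis, by charge the IAO charge, at B3LYP-D3(BJ)/def2-SVP. On this count, C5-Ha has made 20% of its change in bond order at the transition state, O2-Hb has made 56% of its change in bond order and Hb-Ha has made 71% of its change in bond order. Over all of them, the three forming and breaking bonds have made 49% of their change in bond order on average. As to where the saddle point lies on the path, the blind forecast that the transition state would be central holds: the saddle point is central.

The charges follow the two hydrogen atoms apart. The calculation finds Ha with a charge of -0.04 e at the reactant end of the path and Ha with a charge of -0.47 e at the transition state. Its neighbour is Hb with a charge of 0.02 e at the reactant end of the path and Hb with a charge of 0.30 e at the transition state. Between the molecules, partner A has taken up 0.17 e of charge at the transition state.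

The height of the saddle point remains. For the energies, the level is ωB97M-V/def2-TZVP//B3LYP-D3(BJ)/def2-SVP in the gas phase and the energies are given in electronic energy, unless something else is named; a barrier is counted from the complex of the two partners. The two ends of the path are separated by a reaction energy of -1.2 kcal/mol in electronic energy between the minima at the two ends of the path at ωB97M-V/def2-TZVP//B3LYP-D3(BJ)/def2-SVP in the gas phase. The climb to the four-membered ring comes out as a 64.7 kcal/mol barrier in electronic energy above the complex of the two partners at ωB97M-V/def2-TZVP//B3LYP-D3(BJ)/def2-SVP in the gas phase. Set against this number, the blind forecast of 85.0 kcal/mol for the barrier in electronic energy above the complex of the two partners at ωB97M-V/def2-TZVP//B3LYP-D3(BJ)/def2-SVP in the gas phase was 20.3 kcal/mol too high.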